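`[Ru:1]<-1([Cl:4])([Cl:3])(=[CH:6]C)(<-[C]2N(c3c(cc(cc3C)C)C)C=CN2c2c(cc(cc2C)C)C)<-[CH:2](CO[C@]2(C(F)(F)F)OC(=O)Nc3ccc(cc32)Cl)=[CH2:5]1`

Sitting on Ru1 are an ethylidene group at C6, carrying its methyl, and the terminal alkene C2-C5. The C2 end of that alkene bears a methylene linked through oxygen to a ring carbon. That ring carbon also holds a trifluoromethyl group and belongs to a cyclic carbamate fused to a chlorinated benzene ring. Here is the whole step, a ruthenium ethylidene alkene complex turning into a metallacycle: `[Ru:1]<-1([Cl:4])([Cl:3])(=[CH:6]C)(<-[C]2N(c3c(cc(cc3C)C)C)C=CN2c2c(cc(cc2C)C)C)<-[CH:2](CO[C@]2(C(F)(F)F)OC(=O)Nc3ccc(cc32)Cl)=[CH2:5]1>>[Ru:1]1([Cl:4])([C@H:6](C)[CH2:5][C@H:2]1CO[C@@]1(OC(=O)Nc2c1cc(cc2)Cl)C(F)(F)F)(<-[C]1N(c2c(cc(cc2C)C)C)C=CN1c1c(C)cc(cc1C)C)[Cl:3]`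

At the start Ru1 carries a dimesityl imidazolylidene carbene and two chloride ligands. An arrow marks a ligand atom that lends electrons to the metal, and neighbouring carbons with arrows are held side-on as one unit. Before going further, I want to note where the numbers in these notes come from. A neural network potential named OrbMol v2 provided coordinates and energies. A second layer sits on top of that. OrbMol v2 approximates ωB97M-V/def2-TZVPD, and a small network taught at that level on like steps corrected energies and geometries alike. All three points were computed with paired spins, as a singlet.

Now for the chemistry. What happens here is a cycloaddition of a bound alkene to a ruthenium-carbon double bond. Reading the labels, only Ru1, C2, C5 and C6 take part in the change. As drawn, C6-C5 forms; the side-on hold of the alkene gives way to a bond from C2 to Ru1. Those atoms end up as one ring, with the carbene, Cl3 and Cl4 still on the metal and the carbamate arm hanging from C2 through its methylene. The methyl stays on C6, and the far ring system goes along untouched. This is a single step of the cycle, from a complex taken as already formed.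

The drawing leaves several things open. How far apart are C6 and C5 at the saddle? How much does the C2-C5 link stretch along the way? Does the old carbon partner C6 stay tight to the metal? Where does C5 end up relative to Ru1? Do the chlorides hold their line across the metal? How tall is the climb, and where does the step finish?

First, the new link. C6-C5 is 2.16 Å in the transition structure and 1.59 Å in the product form. Next, the old alkene. C2-C5 passes from 1.36 Å through 1.41 Å at the saddle point to 1.58 Å. Then the ethylidene carbon. At the saddle point Ru1-C6 comes to 1.84 Å; it is 1.82 Å in the reactant form and 1.95 Å in the product form. On to the metal's grip on the former alkene carbons. Ru1-C2 passes from 2.14 Å in the transition structure to 1.94 Å in the product form. Ru1-C5 goes from 2.28 Å at the saddle point to 2.20 Å in the product form. At the end C5 is within reach of Ru1, a contact that is not drawn. Last, the chlorides. The angle Cl4-Ru1-Cl3 runs from 177° through 178° in the transition state to 179°.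

The zero is the first minimum, in gas-phase electronic energy. The step passes through a saddle point 1.0 kcal/mol above the start. A single initial conformer underlies the barrier. Counted from the start, the final form is 5.4 kcal/mol lower. The metallacycle faces a return barrier of 6.4 kcal/mol. One barrier of the step, forward or back, lies near the method's error. One last note for the margin: the electronic energies hold no zero-point energy.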